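`[CH2:1]=[CH:2][CH:9]=[O:7].CC(C)O[CH:3]=[C:4](C)C`

Nothing here is taken on trust, so begin with the drawing. C3 carries the isopropoxy oxygen and one hydrogen, C4 carries two methyl groups, and a double bond joins these two carbons. In the other molecule, C1 is a bare methylene end double-bonded to C2, and C9 carries the carbonyl oxygen O7. The step as drawn is `[CH2:1]=[CH:2][CH:9]=[O:7].CC(C)O[CH:3]=[C:4](C)C>>CC(C)O[C@H:3]1[O:7][CH:9]=[CH:2][CH2:1][C:4]1(C)C`. The step drawn here, read from left to right, is a hetero-Diels-Alder reaction of a heterodiene with an alkene. Two bonds form, C1-C4 and O7-C3. C2-C9 rises to a double bond, and C1-C2, C9-O7 and C4-C3 each drop to a single bond. The product holds a six-membered ring with one oxygen in it.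

The forecaster reasoned that the carbonyl would make C1 the electrophilic site. It reasoned that the alkoxy oxygen would push electron density onto C4. The forecaster concluded that C1-C4 would bond ahead of O7-C3. It pictured O7-C3 closing later on the same descent, through a single saddle with no minimum between. The forecaster expected a transition state midway between reactants and product. The forecaster argued that the pairing of the two molecules should keep the barrier down and that the two methyl groups on C4 should nudge it up.

Each of those claims needs testing against numbers. Unless the sentence names something else, read every energy as electronic energy at B3LYP-D3(BJ)/def2-SVP in the gas phase and every barrier as measured from the complex of the two partners. By bond order is meant the Wiberg bond order in the IAO basis, by charge the IAO charge.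

Where do C1-C4 and O7-C3 stand near the start of the stretch in which they change? The point at 1% of the stretch of the path in which the bonds change has an electronic energy at B3LYP-D3(BJ)/def2-SVP in the gas phase of 6.9 kcal/mol above the complex of the two partners, with 2.61 Å for C1-C4 (bond order 0.07), 2.69 Å for O7-C3 (0.03).

Where, along that stretch, does the transition state lie? The transition state lies at 38% of the stretch of the path in which the bonds change. Now check C1-C4 and O7-C3 at that place: the point at 38% of the stretch of the path in which the bonds change has an electronic energy at B3LYP-D3(BJ)/def2-SVP in the gas phase of 16.2 kcal/mol above the complex of the two partners, with 1.99 Å for C1-C4 (bond order 0.50), 2.40 Å for O7-C3 (0.17).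

At 38% of that stretch the path is not yet at its end: the energy there lies 44.5 kcal/mol above the minimum at the product end of the path. The step has a reaction energy that comes to -28.3 kcal/mol in electronic energy between the minima at the two ends of the path at B3LYP-D3(BJ)/def2-SVP in the gas phase.

How far on are the two forming bonds at the saddle, measured by their bond orders? The blind forecast that the transition state would be central does not hold: at the transition state the two forming bonds stand, on average, at 35% of their change in bond order; under 40% counts as early and over 60% as late, so it is early; the per cent of the stretch measures something else, the place on the way.

Do C1-C4 and O7-C3 change together, or one after the other? The blind forecast that C1-C4 would change before O7-C3 along the path holds: along the path C1-C4 changes before O7-C3. For C1-C4 and O7-C3 in turn, C1-C4 has made half of its change by 37% of the stretch of the path in which the bonds change, and O7-C3 has made half of its change by 67% of that stretch.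

Does the path pause at a minimum on the way, or does it cross a single saddle with nothing between? The blind forecast that the path would run in one stage holds: the path runs in one stage.

And how high is the pass itself? The calculation gives a barrier of 20.2 kcal/mol in electronic energy above the complex of the two partners at ωB97M-V/def2-TZVP//B3LYP-D3(BJ)/def2-SVP in the gas phase. The path's own figure is a barrier of 16.2 kcal/mol in electronic energy above the complex of the two partners at B3LYP-D3(BJ)/def2-SVP in the gas phase. The blind forecast of 17.0 kcal/mol for the barrier in electronic energy above the complex of the two partners at B3LYP-D3(BJ)/def2-SVP in the gas phase turned out 0.8 kcal/mol too high, which counts as a hit.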